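How do the two molecules in `COC(=O)[c:5]1[n:6][n:4][cH:8][n:1][n:11]1.CS[C:9]#[CH:2]>>COC(=O)[C@@:5]12[N:6]=[N:4][C@@H:8]([N:1]=[N:11]1)[CH:2]=[C:9]2SC` join up, and which bonds change between them?

Start with the groups at the reacting atoms. On the left stands a six-membered ring of four nitrogens and two carbons, in the sequence C5, N6, N4, C8, N1, N11; C5 carries a methyl ester group and C8 a hydrogen. Beside it stands an alkyne whose carbon C9 carries a methylthio group and whose carbon C2 carries a hydrogen. As drawn, from left to right, this step is a Diels-Alder reaction of an azine with an alkyne. In the ring, C5 is bonded to N6 and N11, and C8 to N4 and N1. On the product side, C5-C9 and C8-C2 are new bonds, and no bond is gone as drawn. C5-N6 drops to a single bond, C5-N11 drops to a single bond, N4-C8 drops to a single bond, and N1-C8 drops to a single bond. N6-N4 rises to a double bond, and N11-N1 rises to a double bond. C9-C2, a triple bond in the alkyne, is a double bond in the product. The product is a single bicyclic molecule with C5 and C8 as bridgeheads, linked by three bridges: the pair N6 and N4, the pair N11 and N1, and the pair C9 and C2.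

Electronic energies in the gas phase are used throughout; both levels are run on one set of geometries, from B3LYP-D3(BJ)/def2-SVP; by reaction energy is meant the difference between the separate, relaxed molecules of the two sides. For this step the calculation gives a reaction energy of -44.0 kcal/mol at B3LYP-D3(BJ)/def2-SVP and of -38.1 kcal/mol at B3LYP-D3(BJ)/def2-TZVP, a shift of +5.9 kcal/mol. Within the class, over 182 counted steps, the median shift is +5.2 kcal/mol and eight of ten fall between +4.1 kcal/mol and +6.1 kcal/mol; this step, one of those counted, lies inside that span. As to a further step of the class, the reaction energy at B3LYP-D3(BJ)/def2-TZVP is estimated as the one at B3LYP-D3(BJ)/def2-SVP plus 5.2 kcal/mol; 1.1 kcal/mol is the margin, as far as that span reaches from the median; that margin is on the change of level alone. This step by the rule: -44.0 kcal/mol plus 5.2 kcal/mol comes to -38.8 kcal/mol, against -38.1 kcal/mol at B3LYP-D3(BJ)/def2-TZVP; the two values lie 0.7 kcal/mol apart, inside the margin; without the median shift the two values lie 5.9 kcal/mol apart.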